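The forecaster could see the drawn structures, the list of bonds that change, and the method to be used; it could see no energy, no length and no bond order. The reactant is `C=[C:9](C[N:4](O)[C:6](C)=O)[NH2:1]`, an open chain in which the amino nitrogen N1 sits on the alkene carbon C9, and in which N4 bears a hydroxyl group, the acetyl carbon C6 and a methylene group that is bonded to C9. The products are `C=[C:9]1C[N:4]1O` and `C[C:6](=O)[NH2:1]`. Read side by side, the drawings demand four changes: N4-C9 forms and C6-N1 forms, while C9-N1 breaks and N4-C6 breaks. The first product holds a three-membered ring made of N4, C9 and the methylene carbon, with a double bond from C9 to a carbon outside that ring. The second product is acetamide.

The forecaster reasoned that N1 would be a reluctant nucleophile, because it pictured the lone pair of that nitrogen as shared with the neighbouring double bond. It thought that C6 would be a poor target as well, since the forecaster judged this carbonyl carbon to be deactivated by its own nitrogen. The closure of N4 onto a trigonal alkene carbon was expected to be the costliest part. The forecaster argued that a small ring with a double bond outside it should lie high in energy next to an open-chain reactant. From this it inferred that the barrier would be very high. The forecaster concluded that the transition state should look like the product pair, that C9-N1 should be almost cleaved there, and that N4-C9 should be largely made.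

The RGD1 data set gives the saddle point and the energies: electronic energies at B3LYP-D3/TZVP in the gas phase, each side as the set optimised it, each molecule on its own. Ours, on the set's geometries, are the bond orders (Wiberg, IAO basis) and the IAO charges, at B3LYP-D3(BJ)/def2-SVP. The set assigned the saddle point to this reaction with a trained classifier, and it reports no path followed from it at a DFT level.

The geometry comes before the energies. At the saddle point the reacting atoms N1, C9, N4 and C6 form a ring of four atoms. For the ring-closing contact the optimised structure has an N4-C9 distance of 1.71 Å at the transition state. On this contact, the forecast of 1.80 Å for N4-C9 came out 0.09 Å too long, which counts as a hit. The bond from C9 to the departing amino nitrogen appears with a C9-N1 distance of 1.89 Å. The forecast of 2.00 Å for C9-N1 came out 0.11 Å too long, which counts as a hit. The two bonds at the acetyl carbon complete the four-membered ring, with a C6-N1 distance of 1.55 Å and an N4-C6 distance of 1.61 Å.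

Bond orders describe the same picture in another currency. At C9 the analysis assigns an N4-C9 bond order of 0.58 and a C9-N1 bond order of 0.48. Expressed as shares, N4-C9 stands at 54% of its change in bond order, and C9-N1 stands at 58% of its change in bond order. The comparison of this pair reads as follows: at the transition state, C9-N1 and N4-C9 are about equally far along. For the two bonds at C6, C6-N1 stands at 65% of its change in bond order at the transition state, and N4-C6 stands at 45% of its change in bond order. Over the whole set, on average the four forming and breaking bonds stand at 55% of their change in bond order. As to where the saddle point stands between the two sides, the blind forecast that the transition state would be late does not hold: the transition state is central.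

The energies remain. The data set's energies place the product pair at a reaction energy of 42.3 kcal/mol. For the back reaction there is a reverse barrier above the separate products that comes to 56.4 kcal/mol. In the forward direction the calculation gives a 98.7 kcal/mol barrier above the reactant. On that height, the blind forecast of 55.0 kcal/mol for the barrier came out 43.7 kcal/mol too low.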